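Let us begin with what the forecaster could see, and what it could not. You should picture it holding the two structures, the list of bonds that change, the level and the medium. What was missing? Every number of the calculation.

Here is what it had in front of it: `Fc1ccc([C:8]2=[CH:9][CH:5]=[CH:4][C@@H:3]2[SiH3:7])cc1>>Fc1ccc([C@@:8]2([SiH3:7])[CH:9]=[CH:5][CH:4]=[CH:3]2)cc1`

Read the drawing with me. The molecule holds a five-membered carbon ring. On the left, the silyl group sits on C3, the saturated ring carbon, and the fluorophenyl group sits on its neighbour C8. On the right, C8 carries both groups. Which bonds change? Si7-C3 breaks and Si7-C8 forms. Around the ring, C3-C4 rises to a double bond and C9-C5 rises to a double bond. C8-C9 drops to a single bond and C5-C4 drops to a single bond.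

As drawn, from left to right, this step is a [1,5]-sigmatropic shift of a silyl group around a cyclopentadiene ring.

What would you reason from the drawing alone? The forecaster pictured the silicon passing over the ring in a bridged arrangement. It assumed partial bonds to C3 and C8 at once. The forecaster reasoned that silyl shifts in five-membered dienes were among the easiest sigmatropic migrations. The forecaster judged the product less stable than the reactant, since the aryl group would leave conjugation with the diene and end up on a saturated quaternary carbon. The forecaster concluded that this uphill direction should raise the barrier.

And the transition state? The forecaster expected the silicon roughly midway, with both partial bonds stretched beyond a normal silicon-carbon single bond. The forecaster reasoned that the forming bond to C8 should be slightly shorter than the breaking bond to C3. It thought the aryl group on C8 would keep the silicon from approaching very closely. The forecaster judged the geometry essentially central.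

Now turn to the calculation. The level is ωB97M-V/def2-TZVP//B3LYP-D3(BJ)/def2-SVP in the gas phase and the energies are given in electronic energy, unless something else is named; a barrier is counted from the reactant at its lowest located minimum.

How do the two ends of the step compare? Between them stands a reaction energy of 5.5 kcal/mol in electronic energy between the separate, relaxed molecules of the two sides at ωB97M-V/def2-TZVP//B3LYP-D3(BJ)/def2-SVP in the gas phase.

How high is the climb? The calculation gives a barrier in electronic energy above the reactant at its lowest located minimum at ωB97M-V/def2-TZVP//B3LYP-D3(BJ)/def2-SVP in the gas phase that comes to 14.5 kcal/mol. The blind forecast of 17.0 kcal/mol for the barrier in electronic energy above the reactant at its lowest located minimum at ωB97M-V/def2-TZVP//B3LYP-D3(BJ)/def2-SVP in the gas phase came out 2.5 kcal/mol too high.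

Follow the silicon along the path, beginning with the bond it leaves. The starting structure has an Si7-C3 distance of 1.92 Å at the reactant end of the path. The saddle point of the optimised path has an Si7-C3 distance of 2.18 Å at the transition state. The forecast of 2.30 Å for Si7-C3 came out 0.12 Å too long, which counts as a hit.

What about the bond it makes? The finished product has an Si7-C8 distance of 1.95 Å at the product end of the path. The saddle point has an Si7-C8 distance of 2.16 Å at the transition state. The forecast of 2.25 Å for Si7-C8 came out 0.09 Å too long, which counts as a hit.

Distances are one measure; you also want the electrons. The bond orders are of Wiberg's kind, in the IAO basis and the charges are IAO charges, at B3LYP-D3(BJ)/def2-SVP.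

How far have the two silicon bonds come? You find an Si7-C8 bond order of 0.42 at the transition state and an Si7-C3 bond order of 0.41. Si7-C8 stands at 53% of its change in bond order, and Si7-C3 stands at 53% of its change in bond order.

In the ring you find a C3-C4 bond order of 1.36 and a C9-C5 bond order of 1.47. Its other two changing bonds stand at a C8-C9 bond order of 1.28 and a C5-C4 bond order of 1.42.

Where does the charge sit? The migrating atom starts as Si7 with a charge of 0.65 e at the reactant end of the path and then shows Si7 with a charge of 0.69 e at the transition state. The carbon it leaves starts as C3 with a charge of -0.36 e at the reactant end of the path and then shows C3 with a charge of -0.24 e at the transition state. The carbon it reaches starts as C8 with a charge of -0.01 e at the reactant end of the path and then shows C8 with a charge of -0.10 e at the transition state.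

What motion carries the system across? The saddle point has a single imaginary frequency of 330i cm-1. Of the stretching of the two forming and breaking bonds in the imaginary mode, Si7-C8 makes up 48%, and of the stretching of the two forming and breaking bonds in the imaginary mode, Si7-C3 makes up 52%. The path runs in one stage.

One last measure gathers the two silicon bonds: the two forming and breaking bonds have made 53% of their change in bond order on average at the transition state.

So what does the transition state look like? The blind forecast that the transition state would be central holds: this is a central transition state.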